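The bromo member is drawn as `Br[C:9](=[CH2:8])[CH:4]=[O:6].C1C[CH:1]=[CH:3]O1>>Br[C:9]1=[CH:4][O:6][C@H:1]2CCO[C@H:3]2[CH2:8]1`, and the ethyl member as `CC[C:9](=[CH2:8])[CH:4]=[O:6].C1C[CH:1]=[CH:3]O1>>CC[C:9]1=[CH:4][O:6][C@@H:1]2CCO[C@@H:3]2[CH2:8]1`.

One class holds both reactions shown: taken from left to right as drawn, either one is a hetero-Diels-Alder reaction of a heterodiene with an alkene.

The bromine atom on C9 of the bromo member is an ethyl group on C9 of the ethyl member. In each member the left-hand side holds two molecules. One is an open chain of four atoms, O6, C4, C9 and C8, with an aldehyde carbon at C4 and a terminal methylene at C8. The other is a five-membered ring of four carbons and one oxygen, in which C3 is bonded to the ring oxygen and C1 to a ring methylene. The right-hand side holds one molecule of two fused rings: a six-membered ring of C9, C4, O6, C1, C3 and C8 shares the C3-C1 bond with the five-membered ring. The new bonds are C8-C3 and O6-C1. C8-C9, C4-O6 and C3-C1 each drop to a single bond, and C9-C4 rises to a double bond. On both sides the varied group sits on C9, an atom whose bonds to C8 and C4 change and which stands next to C8, one end of the new bond C8-C3.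

Reaction energies are ranked with their signs, the more negative being the lower, and not ranked at 1.0 kcal/mol or less apart; the level B3LYP-D3(BJ)/def2-SVP and the gas phase are common to the four reaction energies; one definition serves both members: right-hand side less left-hand side, taken between the separate, relaxed molecules of the two sides; neither kind of energy has structures of its own: structures and harmonic frequencies are those of B3LYP-D3(BJ)/def2-SVP; free energy is meant at 298.15 K, with each molecule as an ideal gas at 1 atm; where two molecules become one, the free motion of two is traded for vibration in one, and the entropy so lost puts the reaction energy in free energy above the electronic one. The reaction energies in electronic energy are -32.1 kcal/mol (the bromo member) and -28.9 kcal/mol (the ethyl member): a difference of 3.2 kcal/mol, and the bromo member lies lower. Taken in free energy, the reaction energy is -13.1 kcal/mol in the bromo member's case and -10.2 kcal/mol in the ethyl member's: a difference of 2.9 kcal/mol, and the bromo member lies lower. The ethyl member's reaction energy less the bromo member's equals the energy of an exchange on paper, in which the ethyl member's reaction runs forwards and the bromo member's backwards. From electronic energy to free energy, +19.0 kcal/mol is the shift of the bromo member's reaction energy and +18.7 kcal/mol that of the ethyl member's; that takes the difference from +3.2 kcal/mol to +2.9 kcal/mol: a change of 0.3 kcal/mol. The count for this class covers 112 pairs built from 141 reactions: the median shift of a reaction energy is 19.0 kcal/mol in size, the median change of a difference 0.2 kcal/mol; eight in ten differences change by 0.4 kcal/mol or less; 76 pairs can be ranked in electronic energy, and in free energy the ranking is unchanged in 69, reversed in none and lost, as too close, in 7; this pair was itself counted. Given a further pair from this class, estimate the difference in free energy by the one in electronic energy; eight times out of ten the two lie within 0.4 kcal/mol; the lower member stays the lower in 69 of 76 pairs that can be ranked; one reaction energy alone shifts by 19.0 kcal/mol in the median, at least double the 0.2 kcal/mol of a difference; what is measured is the change of the kind of energy, not the error of the harmonic treatment. The rule, applied to this pair, misses by 0.3 kcal/mol, within the 0.4 kcal/mol allowed; and the bromo member keeps the lower reaction energy from electronic energy to free energy.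

How often such an estimate holds was counted on some computed cases of the class; for further cases it may hold less often.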